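Which groups sit at the reacting atoms of `CC(=O)/[CH:5]=[N+:9](/C)[O-:3]` and `FC(F)(F)[C:8]#[CH:7]`, which give `CC(=O)[C@@H:5]1[N:9](C)[O:3][CH:7]=[C:8]1C(F)(F)F`?

As drawn, from left to right, this step is a 1,3-dipolar cycloaddition of a nitrone to an alkyne.

C5 of the nitrone carries an acetyl group and a hydrogen, and a double bond joins it to N9. N9 bears a methyl group and a formal positive charge, and O3, bonded to N9, bears a formal negative charge. In the alkyne, C8 carries a trifluoromethyl group, C7 carries a hydrogen, and a triple bond joins the two carbons.

Which bonds are new on the product side? C5-C8 forms and O3-C7 forms, so C5 is bonded to the carbon with the trifluoromethyl group, and O3 to the carbon with the hydrogen.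

Which bonds are gone? C5-N9 drops to a single bond, and C8-C7, triple on the reactant side, is a double bond in the product. No pair of bonded atoms comes apart.

What does the product look like? C5, N9, O3, C7 and C8 make up a five-membered ring. N9 and O3 carry no formal charge on this side, and C5 is drawn as a stereocentre.

A reaction energy is the difference between the separate, relaxed molecules of the two sides; electronic energies in the gas phase are used throughout; one set of geometries, optimised at B3LYP-D3(BJ)/def2-SVP, serves both levels.

The reaction energy of this step is -54.7 kcal/mol at B3LYP-D3(BJ)/def2-SVP, -46.5 kcal/mol at B3LYP-D3(BJ)/def2-TZVP; the shift is +8.2 kcal/mol.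

In this class, with 416 steps counted, the shift has a median of +7.6 kcal/mol, eight of ten from +6.4 kcal/mol to +8.9 kcal/mol; this step is among those counted and lies inside that span.

Given a further step of the class, the estimate of the reaction energy at B3LYP-D3(BJ)/def2-TZVP is the value at B3LYP-D3(BJ)/def2-SVP plus 7.6 kcal/mol, give or take 1.3 kcal/mol (how far that span reaches from its median); the margin tells how well the one level can stand in for the other in this class, not how accurate either is.

Worked on this step, -54.7 kcal/mol plus 7.6 kcal/mol makes -47.1 kcal/mol, against -46.5 kcal/mol at B3LYP-D3(BJ)/def2-TZVP, 0.6 kcal/mol away, inside the margin.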